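Question: which bonds change in the step `C/[N+:3]([CH2-:5])=[CH:2]/C#N.CN(C)[CH:8]=[CH2:4]>>CN(C)[C@@H:8]1[C@@H:2](C#N)[N:3](C)[CH2:5][CH2:4]1`, and what does the calculation give for the barrier of that step?

Bonds C2-C8 and C5-C4 have to be made, and C8-C4 drops to a single bond. The step drawn here, read from left to right, is a 1,3-dipolar cycloaddition of an azomethine ylide to an alkene.

The ylide `C/[N+:3]([CH2-:5])=[CH:2]/C#N` reacts through three atoms: C5, N3 and C2, with N3 in the centre. N3 carries the formal positive charge and a methyl group. C5 is a methylene end with the formal negative charge, joined to N3 by a single bond. C2 is joined to N3 by a double bond and bears one hydrogen and the cyano group.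

The alkene `CN(C)[CH:8]=[CH2:4]` has C8-C4 as its double bond. C4 is the terminal methylene carbon, with two hydrogens. C8 bears one hydrogen and the dimethylamino group, whose nitrogen holds two methyl groups.

The ends of the ylide meet the ends of the alkene: C2 bonds to C8, and C5 bonds to the methylene carbon C4. The carbon with the cyano group and the carbon with the dimethylamino group thus become neighbours. Two bonds form in this step, and none breaks. The transition state of the step has the endo shape.

The product `CN(C)[C@@H:8]1[C@@H:2](C#N)[N:3](C)[CH2:5][CH2:4]1` has a new saturated ring of five atoms, N3, C2, C8, C4 and C5, and its drawing carries no formal charges. The carbon-nitrogen double bond of the ylide is a single bond here, and N3 is a ring amine nitrogen with its methyl group. C2 and C8 are both stereocentres as drawn.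

Both barriers are electronic energies in the gas phase, counted from the complex of the two partners, on geometries from B3LYP-D3(BJ)/def2-SVP. Counted from the separated molecules this step's barrier at B3LYP-D3(BJ)/def2-SVP is negative, -1.7 kcal/mol: the two first bind to a complex 8.8 kcal/mol below them, and the saddle point still lies below where they started; so the barriers here count from that complex. Keep basis-set superposition in mind: with a double-zeta basis, partners that sit close use each other's basis functions, so the complex and the saddle point both come out a few kcal/mol too low relative to the separated molecules. This step's barrier is 7.1 kcal/mol at B3LYP-D3(BJ)/def2-SVP and 10.8 kcal/mol at ωB97M-V/def2-TZVP: it moves by +3.7 kcal/mol. Its class, 308 steps computed alike, has a median of +1.5 kcal/mol for that change, with eight of ten from +0.4 kcal/mol to +2.5 kcal/mol: this step lies over the upper end of that span. A next step of this class computed alike: its barrier at B3LYP-D3(BJ)/def2-SVP plus the class's median, give or take 1.1 kcal/mol, is what to expect at ωB97M-V/def2-TZVP: it held in eight of ten or more of these steps. On this step itself 7.1 kcal/mol with the median added gives 8.6 kcal/mol, 2.2 kcal/mol from the 10.8 kcal/mol at ωB97M-V/def2-TZVP: outside that allowance; taken as it is, the barrier at B3LYP-D3(BJ)/def2-SVP misses that at ωB97M-V/def2-TZVP by 3.7 kcal/mol; this step is itself among the 308 steps counted.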